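`C[N+:4](C)([O-:9])[CH2:8][C:5]#[C:3]c1ccc(C#N)cc1`

We have one bond to make and one to break, C3-O9 and C8-N4, and we write them on the board for the 4-cyanophenyl member: `C[N+:4](C)([O-:9])[CH2:8][C:5]#[C:3]c1ccc(C#N)cc1>>C[N:4](C)[O:9][C:3](c1ccc(C#N)cc1)=[C:5]=[CH2:8]`. Beside it goes the cyclopentyl member, with the same labels: `C[N+:4](C)([O-:9])[CH2:8][C:5]#[C:3]C1CCCC1>>C[N:4](C)[O:9][C:3](C1CCCC1)=[C:5]=[CH2:8]`.

Let us read along the chain in either drawing. O9 starts on N4 with a formal negative charge, N4 carries the formal positive charge and sits on C8, and C3 is joined to C5 by a triple bond. In the product O9 bridges N4 and C3, both formal charges are gone, C5-C8 rises to a double bond and C3-C5 is drawn double.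

The one change stands on C3. There the 4-cyanophenyl member carries a benzene ring with a cyano group para to the point of attachment, and the cyclopentyl member carries a saturated ring of five carbons. C3 gains a bond in this step: the swapped group sits directly on a reacting atom. C8-N4 lies at the other end of the chain from that group.

What does the swap do to the barrier? Does C3-O9, the bond at the changed atom, look any different between the two members? And what of C8-N4?

Unless the sentence names something else, read every energy as electronic energy at ωB97M-V/def2-TZVP on geometries from B3LYP-D3(BJ)/def2-SVP in the gas phase and every barrier as measured from the reactant at its lowest located minimum. Now the barrier itself. Going from the cyclopentyl member to the 4-cyanophenyl member lowers the barrier in electronic energy above the reactant at its lowest located minimum at ωB97M-V/def2-TZVP//B3LYP-D3(BJ)/def2-SVP in the gas phase by 2.5 kcal/mol, from 22.5 kcal/mol to 20.0 kcal/mol.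

With that gap on the board, we turn to the two transition states. To talk about how far each bond has come, we fix our terms: by bond order is meant the Wiberg bond order in the IAO basis, by charge the IAO charge, at B3LYP-D3(BJ)/def2-SVP. As for the place on the path, the transition state is early in both members.

We take C3-O9 and then C8-N4, starting at the atom that carries the change. Where do these two bonds stand in the cyclopentyl member? At the transition state of the cyclopentyl member, C8-N4 is further along than C3-O9. Now we hold the two members side by side, and the two members are about the same in the mean share of their change in bond order that the two forming and breaking bonds have made, the charge on C3, the charge on C8, the charge on N4, the charge on O9 and the synchronicity, all at the transition state.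

Where does the step end in each member? The reaction energy in electronic energy between the reactant and the product, each at its lowest located minimum at ωB97M-V/def2-TZVP//B3LYP-D3(BJ)/def2-SVP in the gas phase for the cyclopentyl member, -13.4 kcal/mol, is higher than that for the 4-cyanophenyl member, -14.9 kcal/mol. One check remains on the two barriers, and the barrier in electronic energy above the reactant at its lowest located minimum at B3LYP-D3(BJ)/def2-SVP in the gas phase for the 4-cyanophenyl member, 11.2 kcal/mol, is lower than that for the cyclopentyl member, 13.1 kcal/mol.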